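Let us read the structures first. The reactant `[H]/N=C1\[O:7][CH2:2][C@H:1]2C[C@@H]12` is a bicycle: a three-membered carbon ring fused to a five-membered ring. You can walk round that larger ring yourself. It holds the oxygen O7, the methylene carbon C2, the two carbons shared with the small ring, and the carbon that carries the imine nitrogen. C2 sits between O7 and C1, and it bears H2. C1 is one of the two shared carbons. With labels, the step is `[H]/N=C1/[C@@H]2C[C@@H:1]2[CH2:2][O:7]1>>[H]/N=C(/C1C[CH2:1]1)[O+:7]=[CH-:2]`.

What has to happen? C2-C1 breaks, so the five-membered ring opens. C2-H2 breaks and C1-H2 forms, so the hydrogen passes from one carbon to its neighbour. C1, C2 and H2 are the three atoms of the reacting ring. In the product `[H]/N=C(\[O+:7]=[CH-:2])C1C[CH2:1]1` the three-membered carbon ring is still there, and C2 is left with O7 as its only heavy neighbour, drawn with a formal negative charge next to a positively charged oxygen.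

What would you expect from that drawing alone? The forecaster reasoned that a carbon with so few partners is a costly species, so the step should run strongly against the energy. The forecaster inferred that the transition state should therefore lie close to the product side. The forecaster thought that the oxygen on C2 and the opening of the fused rings would give some help, but it reasoned that this would repay only a part of the cost of cleaving a carbon-carbon bond. The barrier was thus expected to be the reaction energy plus an extra hump for the moving hydrogen. On the hydrogen itself, the forecaster pictured one single motion, in which the loss of C2-H2 and the making of C1-H2 should go hand in hand. The forecaster assumed that the carbon-carbon cleavage would come first and the hydrogen shift afterwards, so it expected two distinguishable stages along the path.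

Now we walk the path. Two conventions before any number: barriers are counted from the minimum at the reactant end of the path; unless something else is named they are given in electronic energy, in the gas phase, at B3LYP-D3(BJ)/def2-SVP; and the bond orders are of Wiberg's kind, in the IAO basis.

Where do the three atoms stand near the start of the stretch? Look at how distant H2 still is from C1: 3% into the stretch of the path in which the bonds change, the electronic energy at B3LYP-D3(BJ)/def2-SVP in the gas phase stands at 53.3 kcal/mol above the minimum at the reactant end of the path; C1-H2 is 2.05 Å long (bond order 0.01), C2-H2 is 1.09 Å long (0.93), C2-C1 is 2.02 Å long (0.85).

Next, watch H2 between its two carbons, and keep an eye on the C2-C1 distance. At the top of the path, 39% into that stretch the energy stands at 90.7 kcal/mol; C1-H2 is 1.26 Å long (bond order 0.49), C2-H2 is 1.33 Å long (0.45), C2-C1 is 2.19 Å long (0.44).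

How high is the climb, then? The calculation gives a 90.7 kcal/mol barrier in electronic energy above the minimum at the reactant end of the path at B3LYP-D3(BJ)/def2-SVP in the gas phase. With the second functional on the same geometries it gives a 92.5 kcal/mol barrier in electronic energy above the minimum at the reactant end of the path at ωB97M-V/def2-TZVP//B3LYP-D3(BJ)/def2-SVP in the gas phase. On the height, the blind forecast of 75.0 kcal/mol for the barrier in electronic energy above the minimum at the reactant end of the path at B3LYP-D3(BJ)/def2-SVP in the gas phase came out 15.7 kcal/mol too low.

Where does the transition state lie? Here the blind forecast that the transition state would be late does not hold: judged by how far the bond changes have come, the transition state is central.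

How many stages does the path have? On this point, the forecast that the path would run in two stages does not hold: the path runs in one stage.

And the sequence of the two bonds to hydrogen? There the forecast that the two bonds would change together along the path is left without a verdict here.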